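The reactant end of the path comes before any bond has started to change, and there the molecule is `C/[CH:3]=[CH:9]/[CH2:2][SiH:6](C)C`. Its carbon chain runs from a methyl group through C3 and C9 to C2, and C2 is joined to the silicon atom Si6. C3 and C9 share the double bond, which is drawn trans. C2 is a methylene group standing between C9 and Si6.

Where does the path lead? Its other end is `C[C@@H:3]([CH:9]=[CH2:2])[SiH:6](C)C`, an isomer of the reactant. Here Si6 stands on C3, and C2 has become the methylene end of a double bond to C9. As drawn, from left to right, this step is a 1,3-silyl shift of an allylsilane.

Which bonds change between these two structures? The Si6-C3 bond forms. The Si6-C2 bond breaks. One carbon-silicon bond is therefore made and one is lost, and silicon ends on the carbon at the opposite end of the three-carbon unit C2, C9, C3. Within that unit, C2-C9 rises to a double bond and C9-C3 drops to a single bond. Every hydrogen stays on the atom that carries it in the reactant, and each methyl group stays on its atom too.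

What does C3 bear, the atom that receives the silicon? In the reactant it carries a methyl group and one hydrogen, beside its double bond to C9. In the product these two remain, and C3 is joined to four different groups: the methyl group, the hydrogen, the silyl group around Si6 and the vinyl group made up of C9 and C2. The product is drawn with a defined configuration at this carbon.

What stands on the other reacting atoms? C9, the middle atom of the unit, bears a single hydrogen and no other group, in both structures. C2 bears two hydrogens, in both structures, and no carbon substituent beyond C9. Si6 carries one hydrogen and two methyl groups, and all three travel with it from C2 to C3.

At B3LYP-D3(BJ)/def2-SVP in the gas phase: electronic energies, counted from the minimum at the reactant end of the path; a bond's progress is the share made of its change in Wiberg bond order between the path's two ends. The barrier comes to 51.2 kcal/mol, the reaction energy to +3.4 kcal/mol. The saddle point has Si6-C3 at 2.35 Å (bond order 0.26) and Si6-C2 at 2.35 Å (bond order 0.24).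

The 45 steps of its class, computed alike, have a median of 52% for how far the two forming and breaking bonds have come at the saddle point, and eight of ten lie between 50% and 54%; here it is 52% on the mean: this step lies inside that span. Up to a reaction energy of +4.2 kcal/mol, their median, these steps make up the less uphill half, with saddle points at a median of 51%; the other half at 53%: in this class the bonds have come less far at the saddle points of the less uphill steps; this step is of the less uphill half. Its class beside two others computed alike, in the order of their median reaction energies; each gives that median and the median of how far the bonds have come at the saddle points: a Diels-Alder reaction, 3,859 steps: -34.9 kcal/mol, 35%; a transfer of two hydrogens from formic acid to an imine, drawn as one step, 75 steps: -19.4 kcal/mol, 50%; this step's class, 45 steps: +4.2 kcal/mol, 52%.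

Of every 100 steps of this step's class 0 have the bond in Si6-C3's place further along at the saddle point, 100 the one in Si6-C2's place, and in 0 the two are level or no call can be made; in this step Si6-C2 is the further along. In this step's class the bonds have come within 2 points of the class's median in eight of ten or more of the steps: so much to allow for on a next step of the class; less far the less uphill that next step is.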